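`C[C:7](CC[CH:4]([NH2:5])[CH2:3]C)=[O:1]`

Six atoms, C7, O1, H5, N5, C4 and C3, make up the ring of the reacting atoms at the saddle point of this step: `C[C:7](CC[CH:4]([NH2:5])[CH2:3]C)=[O:1]>>[H]/[N:5]=[CH:4]/CC[C:7](C)([OH:1])[CH2:3]C`. In this step, as in every member of its class, a carbon-carbon bond forms, a hydrogen-oxygen bond forms, a carbon-carbon bond breaks, a hydrogen-nitrogen bond breaks, a carbon-nitrogen single bond becomes a double bond and a carbon-oxygen double bond becomes a single bond; the members are steps that start from one molecule, all from a public data set and recomputed here. The class takes in which changing bonds share an atom and leaves out all else in a structure; in size the members go up to 10 non-hydrogen atoms. The reactant is an open-chain amino ketone. Its carbonyl carbon C7 carries the oxygen O1 and a methyl group, and a chain of two methylene groups joins C7 to C4. C4 bears one hydrogen, the amino nitrogen N5 and the methylene carbon C3, which in turn carries a methyl group. H5 is one of the two hydrogens on N5. The ethyl group made up of C3 and its methyl passes from C4 to C7: C3-C4 breaks and C7-C3 forms. H5 passes from nitrogen to oxygen: N5-H5 breaks and O1-H5 forms. C4-N5 rises to a double bond, and C7-O1 drops to a single bond. The product is an open-chain imine with a tertiary alcohol at the other end of the chain. C7 now bears the hydroxyl oxygen O1, a methyl group, the ethyl group and the chain; C4 is the imine carbon, with one hydrogen, and N5 bears the one hydrogen left to it. Measured from the minimum at the reactant end of the path, the two barriers share one level, B3LYP-D3(BJ)/def2-SVP, which also gave geometries and harmonic frequencies; the gas counts as ideal, 1 atm, 298.15 K; in this class one molecule passes through the saddle point. Three terms lead from the electronic barrier to the free energy of activation: zero-point energy, thermal enthalpy, and minus the temperature times the entropy, each as a change. This step has an electronic barrier of 68.5 kcal/mol; in free energy it stands at 67.3 kcal/mol: a correction of -1.2 kcal/mol. The class is counted over 53 steps: their median correction is -2.5 kcal/mol, and four in five of them fall between -3.8 kcal/mol and -1.2 kcal/mol; the step told here lies at the upper end of that range. With 2.5 kcal/mol taken off, the electronic barrier met the barrier in free energy within 1.3 kcal/mol in at least four of five counted steps; the same serves for a further step of the class. Here: 66.0 kcal/mol with the median correction, 67.3 kcal/mol by the calculation: 1.3 kcal/mol apart, inside the margin.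

How often such an estimate holds was counted on some computed cases of the class; for further cases it may hold less often.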